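`O=c1c[c:2]([Br:3])sn1-c1ccc(C(F)(F)F)cc1.[Cu:4]<-1([N:1]2CCCC2=O)<-[n]2c(cccc2)-c2[n]1cccc2`

The bonds to watch lie around Cu4, C2 and Br3, in a bromoisothiazolone and a bipyridine copper amide: `O=c1c[c:2]([Br:3])sn1-c1ccc(C(F)(F)F)cc1.[Cu:4]<-1([N:1]2CCCC2=O)<-[n]2c(cccc2)-c2[n]1cccc2>>[Cu:4]<-1(<-[n]2c(cccc2)-c2[n]1cccc2)([N:1]1C(=O)CCC1)([Br:3])[c:2]1cc(n(-c2ccc(C(F)(F)F)cc2)s1)=O`. In the drawing Cu4-C2 and Cu4-Br3 form while C2-Br3 breaks. Behind energies and geometries stands a neural network potential named OrbMol v2. The ring holding C2 has five members: C2 carries Br3 and is bonded to sulfur, that sulfur is bonded to the ring nitrogen, and the ring nitrogen carries a trifluoromethylphenyl group and sits beside the carbonyl carbon. As drawn, the step is an oxidative addition of an aryl halide to a neutral copper complex. At the start Cu4 bears bipyridine and a deprotonated pyrrolidinone. The pyrrolidinone is a five-membered lactam whose nitrogen, N1, sits beside its carbonyl carbon. In the drawing an arrow marks a bond for which the ligand gives both electrons. Both bipyridine nitrogens sit on Cu4 that way. The end drawing has Cu4 bonded to both of those nitrogens, to N1, to C2 and to Br3.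

The drawing leaves some things open. Do the partners sit apart at the start or as one unit? Does the aryl halide already touch the metal? On which spin surface does the step run? The two drawn molecules lie together as one complex at the start. The aryl halide is not yet bound to Cu4 at the start, and its approach is part of the climb. The complex was computed as a singlet at all three points.

Now the geometry along the path. How far has the breaking bond gone by the top? C2-Br3 comes to 2.15 Å at the saddle, against 1.86 Å in the first minimum and 2.92 Å in the second minimum. Has copper got hold of its new partners by then? Cu4-C2 is 2.02 Å at the saddle and 1.88 Å in the second minimum. Cu4-Br3 goes from 2.42 Å in the transition state to 2.30 Å in the second minimum. What do the angles at the metal do on the way down? The angle C2-Cu4-Br3 is 57° in the transition structure and 88° in the second minimum. At the saddle point the angle N1-Cu4-C2 is 94°, in the second minimum 85°. And does the amide nitrogen stay on copper? Cu4-N1 goes from 1.94 Å at the saddle point to 1.88 Å in the second minimum.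

OrbMol v2 imitates ωB97M-V/def2-TZVPD; a small network trained at that level on similar steps corrected its electronic energies. What does all this cost, and where does the step end? Numbers mean gas-phase electronic energy, counted from the starting minimum, unless noted. The climb comes to an activation barrier of 24.0 kcal/mol in electronic energy. A single conformer and arrangement of the partners was followed, and a lower one may exist. The same top carries 24.0 kcal/mol as the free energy of activation at 298 K and one atmosphere (low modes after Grimme). The correction enters the electronic energy only, and the thermal terms are the potential's own. The end lies 15.6 kcal/mol above the start in electronic energy. In free energy at 298 K the end lies at 14.9 kcal/mol against the start. Copper in the second minimum faces a barrier that comes to 8.4 kcal/mol in electronic energy for the way back. Only this one step of the cycle was computed. At the end of this step one nitrogen of the chelating ligand is held only loosely by copper.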